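In `CO[C:8](=[O:1])[N:4](C)[Si:2](C)(C)C>>CO/[C:8]([O:1][Si:2](C)(C)C)=[N:4]\C`, the bond to be made is Si2-O1 and the bond to be broken is Si2-N4.

The step drawn here, read from left to right, is a 1,3-shift of a silyl group from nitrogen to oxygen.

What is the reactant? It is a carbamate. Its carbonyl carbon C8 carries three groups: a methoxy group through a single bond to oxygen, the carbonyl oxygen O1 through a double bond, and N4 through a single bond. N4 is a tertiary nitrogen, and its three single bonds go to C8, to a methyl group and to Si2. Si2 is the silicon of a trimethylsilyl group, so it carries three methyl groups besides N4. O1 is bonded to C8 alone.

Which atoms take part in the change? There are four: Si2, N4, C8 and O1. In the reactant they form a chain, with O1 on C8, C8 on N4 and N4 on Si2. The silyl group is bonded to N4 on the left of the reaction and to O1, the far end of that chain, on the right.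

What becomes of the two bonds inside the chain? N4-C8 rises to a double bond. C8-O1 drops to a single bond.

What stays as drawn? The methoxy group remains on C8, the methyl group remains on N4, and the three methyl groups remain on Si2. Neither structure has a ring or a formal charge.

What is new in the product? It has the oxygen-silicon bond Si2-O1 and the carbon-nitrogen double bond N4-C8. N4 now bears C8 and its methyl group, and O1 now links C8 to Si2.

Counted from the reactant at its lowest located minimum; in this class one molecule passes through the saddle point; all at B3LYP-D3(BJ)/def2-SVP in the gas phase, the geometries and harmonic frequencies too. The energy that vibrations keep at absolute zero, the zero-point energy, differs between starting point and saddle point: that difference is added. The barrier goes from 24.2 kcal/mol in electronic energy to 23.4 kcal/mol with zero-point energy: by -0.8 kcal/mol. 104 reactions of the class are counted: their median correction is -0.5 kcal/mol, and four of five run from -0.8 kcal/mol to -0.3 kcal/mol. For a further reaction of the class: its electronic barrier less 0.5 kcal/mol, margin 0.3 kcal/mol: enough in at least four of five counted reactions. For this reaction the median correction gives 23.7 kcal/mol, the computed barrier 23.4 kcal/mol: a gap of 0.3 kcal/mol, inside the margin.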